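`O=[C:9]=[C:6](Cl)Cl.C[C:3]#[CH:4]`

Two chlorine atoms sit on C6 of the ketene `O=[C:9]=[C:6](Cl)Cl`, and C6 is doubly bonded to C9, the carbon that also carries the oxygen. The alkyne `C[C:3]#[CH:4]` has a methyl group on C3 and a hydrogen on C4, and a triple bond joins these two carbons. The reaction as drawn is `O=[C:9]=[C:6](Cl)Cl.C[C:3]#[CH:4]>>C[C:3]1=[CH:4][C:9](=O)[C:6]1(Cl)Cl`. As drawn, from left to right, this step is a [2+2] cycloaddition of a ketene with an alkyne to a cyclobutenone.

Which atom of the ketene meets which atom of the alkyne? Both molecules have two different ends, so two pairings can be drawn. The labels settle it for this step. C6-C3 forms, joining the carbon with the two chlorine atoms to the carbon with the methyl group. C9-C4 forms, joining the carbon with the oxygen to the carbon with the hydrogen. Two bonds form, and both are carbon-carbon bonds.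

What becomes of the bonds already present between these atoms? C6-C9 drops to a single bond. C4-C3 drops from a triple to a double bond. The carbon-oxygen double bond at C9 is drawn on both sides of the reaction, and so are the two carbon-chlorine bonds at C6.

What is new in the product `C[C:3]1=[CH:4][C:9](=O)[C:6]1(Cl)Cl`? It holds a four-membered carbon ring, running C3, C4, C9, C6 and back to C3. C9 is now a ring carbonyl carbon, C6 a saturated ring carbon with both chlorine atoms, and the ring's one carbon-carbon double bond lies between C3, with its methyl group, and C4, with its hydrogen.

Geometries from B3LYP-D3(BJ)/def2-SVP; on them electronic energies in the gas phase, barriers from the separated molecules. This step's barrier reads 15.1 kcal/mol at M06-2X/def2-TZVP and 15.4 kcal/mol at ωB97M-V/def2-TZVP, a move by +0.3 kcal/mol. Eight of ten of the 33 steps of its class computed alike show a move between -1.4 kcal/mol and +0.3 kcal/mol, with a median of -0.8 kcal/mol: this step lies at the upper edge of that span. What to allow for on a next step of this class computed alike: 1.1 kcal/mol around the barrier at M06-2X/def2-TZVP with the class's median added, as in eight of ten or more of these steps. For this step too the sum came within the allowance: 14.3 kcal/mol, 1.1 kcal/mol from its barrier at ωB97M-V/def2-TZVP; with nothing added the two barriers lie 0.3 kcal/mol apart; this step is one of the 33 steps counted.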